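`CC/[CH:1]=[N+:4](/C)[CH2-:8].CC[C:7]#[C:2]C`

What does swapping the ethyl group on the triple bond for a methylthio group do to this ring closure?

Let us begin with what stays the same. In both reactions the molecule `CC/[CH:1]=[N+:4](/C)[CH2-:8]` meets a partner with a triple bond between C7 and C2, and C2 carries a methyl group in each partner. Look at that molecule: N4 is bonded to C1 and to C8 and bears a methyl group, while C1 bears an ethyl group. The ethyl member runs `CC/[CH:1]=[N+:4](/C)[CH2-:8].CC[C:7]#[C:2]C>>CC[C@@H:1]1[N:4](C)[CH2:8][C:2](C)=[C:7]1CC`, and the methylthio member runs `CC/[CH:1]=[N+:4](/C)[CH2-:8].CS[C:7]#[C:2]C>>CC[C@@H:1]1[N:4](C)[CH2:8][C:2](C)=[C:7]1SC`. In each, C1-C7 and C8-C2 form, and the ring closes with five atoms: C1, N4, C8, C2 and C7. In the product C2 and C7 are joined by a double bond, and the C1-N4 double bond has become a single bond.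

Now the one difference. The group on C7 is ethyl in one partner, `CC[C:7]#[C:2]C`, and methylthio in the other, `CS[C:7]#[C:2]C`. C7 gains a bond in this step, C1-C7, and the varied group sits directly on that atom. Two things are open. How high is the barrier in each member? And at the transition state, what happens at C1-C7, the bond on the changed atom, and at C8-C2, the bond at the other carbon of the triple bond?

Energies come in here, and the level is ωB97M-V/def2-TZVP//B3LYP-D3(BJ)/def2-SVP in the gas phase, the energies are given in electronic energy and a barrier is counted from the separated molecules, unless something else is named. Taking the two members in turn, from the ethyl member to the methylthio member the barrier in electronic energy above the separated molecules at ωB97M-V/def2-TZVP//B3LYP-D3(BJ)/def2-SVP in the gas phase goes down by 5.1 kcal/mol, from 5.0 kcal/mol to -0.1 kcal/mol.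

Now the transition states. The bond to ask about next is C1-C7, the one that forms on the atom carrying the changed group. In the calculation, C1-C7 at the transition state of the ethyl member, 2.47 Å, is shorter than that bond at the transition state of the methylthio member, 2.58 Å. Then C8-C2 comes in, read beside C1-C7 within each member. In the optimised structures, C1-C7 at the transition state of the ethyl member, 2.47 Å, and C8-C2, 2.49 Å, are about the same, and C1-C7 at the transition state of the methylthio member, 2.58 Å, is longer than C8-C2, 2.46 Å.

Lengths are one measure; bond orders are another. Bond orders are Wiberg bond orders in the IAO basis, at B3LYP-D3(BJ)/def2-SVP. How far has each new bond come on that measure? C8-C2 and C1-C7 are about equally far along at the transition state of the ethyl member, and C8-C2 and C1-C7 are about equally far along at the transition state of the methylthio member. The two members are about the same in the share of its change in bond order that C1-C7 has made and the share of its change in bond order that C8-C2 has made, all at the transition state. Where on the path do the two transition states stand? The transition state is early in both members.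

The products are `CCC1=C(C)CN(C)[C@H]1CC` and `CC[C@H]1C(SC)=C(C)CN1C`, each with the five-membered ring closed. Where does the step end in energy? The reaction energy in electronic energy between the separate, relaxed molecules of the two sides at ωB97M-V/def2-TZVP//B3LYP-D3(BJ)/def2-SVP in the gas phase for the methylthio member, -86.7 kcal/mol, is lower than that for the ethyl member, -84.3 kcal/mol. The geometry calculations carry barriers of their own, and the barrier in electronic energy above the separated molecules at B3LYP-D3(BJ)/def2-SVP in the gas phase for the methylthio member, -3.5 kcal/mol, is lower than that for the ethyl member, 1.9 kcal/mol.

Back to the one bond on the changed atom. Does the C1-C7 distance at the transition state go along with the barrier?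

In this pair the lower barrier in electronic energy above the separated molecules at ωB97M-V/def2-TZVP//B3LYP-D3(BJ)/def2-SVP in the gas phase goes with the longer C1-C7 distance at the transition state.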